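The question: in the step `COc1ccc([C:4]#[CH:6])cc1.C[S:1][OH:3]>>COc1ccc([C:4](=[CH2:6])[S@@:1](C)=[O:3])cc1`, which bonds change, how far has each come at the transition state, how high is the barrier, and where does the step end?

The answer opens with the frontier orbitals of the two molecules, and here partner A is `[CH:6]#[C:4]c1ccc(OC)cc1`, which bears C4 and C6, and partner B is `C[S:1][OH:3]`, which bears S1, O3 and H3. Partner A has the HOMO of partner A at -6.0 eV at B3LYP-D3(BJ)/def2-SVP and the LUMO of partner A at -0.7 eV at B3LYP-D3(BJ)/def2-SVP. Partner B has the HOMO of partner B at -6.1 eV at B3LYP-D3(BJ)/def2-SVP and the LUMO of partner B at -0.1 eV at B3LYP-D3(BJ)/def2-SVP. Crossing these levels gives two gaps, and the gap from the HOMO of partner A to the LUMO of partner B at B3LYP-D3(BJ)/def2-SVP, 5.9 eV, is larger than the gap from the HOMO of partner B to the LUMO of partner A at B3LYP-D3(BJ)/def2-SVP, 5.4 eV. Which way does charge move between the partners once they meet?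

Next, the drawn structures. As drawn, from left to right, this step is a syn addition of a sulfenic acid to an alkyne over five centres, giving the vinyl sulfoxide. C6 is the terminal alkyne carbon and carries one hydrogen; C4 carries the ring with its methoxy group. S1 carries a methyl group and O3, and O3 carries H3. Two bonds form, C6-H3 and C4-S1, and one breaks, O3-H3. H3 passes from O3 to C6, and S1 attaches to C4. C6-C4 is a triple bond in partner A and a double bond in the product, and O3 stays on S1, with S1-O3 going from a single to a double bond as drawn. Do these changes share one stage of the path, and how far has each come at the saddle point?

The optimised saddle point has lengths of 1.43 Å for C6-H3 and 2.43 Å for C4-S1 and 1.17 Å for O3-H3 at the transition state. The ends of the path have O3-H3 at 0.98 Å at the reactant end of the path, C6-H3 at 1.09 Å at the product end of the path and C4-S1 at 1.84 Å. To put each bond on a scale, note that the charges are IAO charges and the bond orders are of Wiberg's kind, in the IAO basis, at B3LYP-D3(BJ)/def2-SVP. C6-H3 has covered 40% of the way to its product bond order at the transition state, C4-S1 has covered 41% of the way to its product bond order, and O3-H3 has covered 40% of the way to its product bond order. The three forming and breaking bonds have made 40% of their change in bond order on average. The saddle point is central, with a synchronicity of 0.99 at the transition state. The path has a single stage, and along the path O3-H3 and C6-H3 change together. As for the direction of charge, partner B has given up 0.14 e of charge at the transition state, and partner A has taken up 0.14 e of charge at the transition state.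

What remains is the height of the step. The setting, unless another is named: electronic energy, M06-2X/def2-TZVP//B3LYP-D3(BJ)/def2-SVP, the gas phase; a barrier is measured from the separated molecules. The calculation gives a barrier of 13.5 kcal/mol in electronic energy above the separated molecules at M06-2X/def2-TZVP//B3LYP-D3(BJ)/def2-SVP in the gas phase. What does it cost to bend each partner into shape, and what comes back from their contact? The 17.8 kcal/mol of electronic energy to distort partner A, the 20.5 kcal/mol of electronic energy to distort partner B and the electronic interaction energy of -32.0 kcal/mol between them add up to the barrier of 6.3 kcal/mol in electronic energy above the separated molecules at B3LYP-D3(BJ)/def2-SVP in the gas phase. The electronic distortion energy of partner B at B3LYP-D3(BJ)/def2-SVP in the gas phase, 20.5 kcal/mol, is larger than that of partner A, 17.8 kcal/mol. Where does the step end? The step closes with a reaction energy of -28.3 kcal/mol in electronic energy between the separate, relaxed molecules of the two sides at M06-2X/def2-TZVP//B3LYP-D3(BJ)/def2-SVP in the gas phase.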